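At the reactant end of the path, before any bond has started to change, two intact molecules are present: the pyrone `COC(=O)[c:2]1[cH:3][cH:4]oc(=O)[cH:9]1` and the alkyne `CC(=O)[C:7]#[CH:8]`. Written with labels on the reacting atoms, the whole step is `COC(=O)[c:2]1[cH:3][cH:4]oc(=O)[cH:9]1.CC(=O)[C:7]#[CH:8]>>COC(=O)[C:2]1=[CH:3][C@H:4]2OC(=O)[C@@H:9]1[C:7](C(C)=O)=[CH:8]2`. The step drawn here, read from left to right, is a Diels-Alder reaction of a 2-pyrone with an alkyne.

The pyrone is a six-membered ring of five carbons and one oxygen. Going round it from the ring oxygen, one meets the lactone carbonyl carbon, then C9, C2, C3 and C4, and C4 closes the ring back onto the oxygen. C9, C3 and C4 each carry one hydrogen, and C2 carries the methyl ester group. Written with localised bonds, the ring has two carbon-carbon double bonds, C9-C2 and C3-C4, joined by the single bond C2-C3. The two ring carbons that react thus have different neighbours: C4 is bonded to the ring oxygen and to C3, whereas C9 is bonded to the lactone carbonyl carbon and to C2, the carbon with the ester group.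

The alkyne is a chain of four carbons. C8 is its terminal carbon and carries one hydrogen; C7 carries the acetyl group, whose ketone carbonyl stands directly on the triple bond C7-C8.

Two bonds form in this step: C9-C7 and C4-C8. The acetyl-bearing carbon of the alkyne is thereby joined to C9, and its hydrogen-bearing carbon to C4. No bond breaks in the drawing, but the bonds between them are rewritten. C9-C2 drops to a single bond, C3-C4 drops to a single bond, and C2-C3 rises to a double bond, with the ester group still on C2. C7-C8 passes from a triple to a double bond, with the acetyl group still on C7.

In the product `COC(=O)[C:2]1=[CH:3][C@@H:4]2[CH:8]=[C:7](C(C)=O)[C@H:9]1C(=O)O2`, C4 and C9 each carry one hydrogen and three further ring bonds. Three bridges of two atoms link these carbons: C3 and C2 with the ester group, C8 and C7 with the acetyl group, and the ring oxygen with the lactone carbonyl carbon.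

A bond's progress is the share made of its change in Wiberg bond order from end to end of the path; the energies, electronic, in the gas phase, at B3LYP-D3(BJ)/def2-SVP, count from the complex of the two partners. This step's barrier is 22.0 kcal/mol and its reaction energy -33.4 kcal/mol. The saddle point has C9-C7 at 2.34 Å (bond order 0.27) and C4-C8 at 2.11 Å (bond order 0.39). The 375 steps of its class, computed alike, have a median of 33% for how far the two forming bonds have come at the saddle point, and eight of ten lie between 31% and 34%; here it is 33% on the mean: this step lies at that median. Halved at the median of their reaction energies, -32.2 kcal/mol, these steps show a median of 32% at the saddle points of the more downhill half and of 34% in the other half: in this class the bonds have come less far at the saddle points of the more downhill steps; this step is of the more downhill half. Over 167 classes computed alike the classes' saddle points lie at a median of 26% in the most downhill third of the classes, by their median reaction energies (-107.9 kcal/mol to -35.0 kcal/mol), of 39% in the middle third and of 51% in the third at the uphill end (-7.8 kcal/mol to +38.4 kcal/mol); this step's class, at -32.2 kcal/mol, stands in the middle third; for related steps textbooks know this direction, the more downhill the earlier the saddle point, as the Hammond postulate. Within 2 points of the median of this step's class: there lie eight of ten or more of its steps, and so much a next step of the class has to allow for; less far the more downhill that next step is.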